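`COc1cccc([C@H:3]2[CH2:4][C:2](=O)[CH2:1]2)c1`

The bonds at stake are C4-C3 and C1-C2, which are drawn in the reactant and absent from the products of `COc1cccc([C@H:3]2[CH2:4][C:2](=O)[CH2:1]2)c1>>COc1cccc([CH:3]=[CH2:1])c1.O=[C:2]=[CH2:4]`. As drawn, from left to right, this step is a [2+2] cycloreversion of a cyclobutanone to a ketene and an alkene. The reactant `COc1cccc([CH:3]2[CH2:4][C:2](=O)[CH2:1]2)c1` is a ketone whose carbonyl carbon belongs to a four-membered ring made of carbon atoms alone. A benzene ring is attached to this four-membered ring and carries a methoxy group meta to the point of attachment. In the labelled atoms, C2 bears the carbonyl oxygen and has C1 and C4 as its two methylene neighbours, and C3, opposite C2, bears the aryl group and one hydrogen. C3 has three carbon neighbours in the reactant: the aromatic ring carbon, C4 and C1. C2 has two carbon neighbours there. The product side holds two molecules. One is the alkene `COc1cccc([CH:3]=[CH2:1])c1`, in which C3-C1 rises to a double bond and C1 is the terminal methylene end. The other is the ketene `O=[C:2]=[CH2:4]`, in which C4-C2 rises to a double bond and C2 has C4 and the oxygen as its only two neighbours, with a double bond to each. The comparison is of electronic energies in the gas phase; the geometries come from B3LYP-D3(BJ)/def2-SVP and stay the same at both levels; a reaction energy is the difference between the separate, relaxed molecules of the two sides. For this step the calculation gives a reaction energy of 23.9 kcal/mol at B3LYP-D3(BJ)/def2-SVP and of 17.6 kcal/mol at B3LYP-D3(BJ)/def2-TZVP; that is a shift of -6.3 kcal/mol. For this class (53 counted steps), the median shift is -6.6 kcal/mol and eight of ten fall between -7.3 kcal/mol and -6.1 kcal/mol; among those counted, this step lies inside that span. On a further step of the class, the estimate of the reaction energy at B3LYP-D3(BJ)/def2-TZVP is the value at B3LYP-D3(BJ)/def2-SVP less 6.6 kcal/mol, give or take 0.7 kcal/mol, that span's farthest reach from its median; such a margin covers the move from one level to the other and says nothing of the error left at the second. For this step the rule yields 23.9 kcal/mol less 6.6 kcal/mol, that is 17.3 kcal/mol; at B3LYP-D3(BJ)/def2-TZVP the calculation gives 17.6 kcal/mol; the difference, 0.3 kcal/mol, is inside the margin. B3LYP-D3(BJ)/def2-TZVP puts this step's reaction energy too low: on the same geometries ωB97M-V/def2-TZVP gives +24.9 kcal/mol.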